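`c1c2C(=O)[C:6]([N:5]3[CH2:3][CH2:2][CH2:7][CH2:1][CH2:8]3)=[C:4](C(c2nc(c1)C)=O)Cl`

Look first at the saturated ring: N5, C3, C2, C7, C1 and C8, closed through the bond C8-N5. That ring is the part that moves, and here it stands on its carrier: `c1c2C(=O)[C:6]([N:5]3[CH2:3][CH2:2][CH2:7][CH2:1][CH2:8]3)=[C:4](C(c2nc(c1)C)=O)Cl`. Each of its carbons is a methylene group and carries no substituent. The nitrogen N5 ties the ring to C6 through the bond C6-N5. C6 sits in a double bond to C4, and C4 bears a chlorine atom. On its other side C6 is bonded to a carbonyl carbon of the quinone ring, and that ring is fused to a pyridine ring with a methyl group.

What does the saturated ring do here? The motion is a piperidine ring passing out of its chair. Before you read any shape, note where the figures come from. The neural network potential OrbMol v2 gave the energies and geometries. The drawing leaves several questions open, and you can take them in turn.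

Which form does the ring leave, and which form does it reach? A chair lies at the start and a twist-boat at the end. How does the nitrogen sit along the way? In the chair the sum of the three bond angles at N5 is about 355°, at the top of the barrier 359°, in the twist-boat about 360°. How far does the ring turn about its link to the quinone? The twist about C6-N5 (zero when flat) measures about 60° at the top of the barrier. And how deeply is the ring folded at each point? The total pucker of the ring is 0.57 Å in the chair, 0.58 Å at the top of the barrier and 0.76 Å in the twist-boat.

Those shapes rest on a model with a defined reference. The potential mimics ωB97M-V with def2-TZVPD. Now turn to what the motion costs you. Gas-phase electronic energy is meant, measured from the first minimum, unless said otherwise. The ring makes a climb of 10.4 kcal/mol in electronic energy to the saddle point. Alongside it stands a free energy barrier of 10.0 kcal/mol at 298 K (low modes treated after Grimme). The barrier comes from a single starting conformer. What about the end of the step? The end lies 3.7 kcal/mol above the start in electronic energy. In free energy at 298 K, the end minus the start is 3.9 kcal/mol. From there the ring faces a return barrier of 6.7 kcal/mol in electronic energy. The step stops before the other chair, which was not computed.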